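The step drawn as `N[c:2]1[n:3][nH][c:7](O)[cH:8]1>>N[C:2]1=[CH:8][C:7]2(O)N[N:3]12` has an amino group on C2, a hydroxyl group on C7 and one hydrogen on C8, while N3 carries no hydrogen and is bonded to the ring nitrogen that does. In this step, as in every member of its class, a carbon-nitrogen bond forms, an aromatic carbon-carbon bond becomes a double bond, an aromatic carbon-carbon bond becomes a single bond, two aromatic carbon-nitrogen bonds become single bonds and an aromatic nitrogen-nitrogen bond becomes a single bond; the members are steps that start from one molecule, all from two public data sets and recomputed here. Of a structure only the changing bonds, and which of them have an atom in common, decide on membership; 10 non-hydrogen atoms is the largest member's size. The reactant is a pyrazole, a five-membered aromatic ring with two adjacent nitrogen atoms. Round this ring, C2 is bonded to N3 and C8, C8 to C7, and C7 to the hydrogen-bearing nitrogen, which closes the ring at N3. C7 and N3 share no bond in the reactant: the hydrogen-bearing nitrogen lies between them on one side of the ring, C8 and C2 on the other. The one new bond is C7-N3, drawn across the ring. C2-C8 rises to a double bond, while C7-C8 and C2-N3 each drop to a single bond. The product is a bicycle: a three-membered ring of C7, N3 and the other nitrogen, and a four-membered ring of C2, C8, C7 and N3, with C7-N3 as their shared bond. C7 now has four single bonds, one of them to the hydroxyl group, and N3 has three, to C2, C7 and the other nitrogen. Barriers from the minimum at the reactant end of the path, in electronic energy, in the gas phase, on geometries optimised at B3LYP-D3(BJ)/def2-SVP. At M06-2X/def2-TZVP this step's barrier is 81.9 kcal/mol, at ωB97M-V/def2-TZVP 80.2 kcal/mol: a move by -1.7 kcal/mol. Of its class 55 steps are computed alike: for them that move has a median of -2.1 kcal/mol, and eight of ten lie between -2.4 kcal/mol and -1.7 kcal/mol: this step lies at the upper edge of that span. An estimate for a next step of the class computed alike: its barrier at M06-2X/def2-TZVP and the class's median on top, 0.4 kcal/mol either way, for the barrier at ωB97M-V/def2-TZVP; eight of ten or more of the counted steps bear that out. Left as it stands, this step's 81.9 kcal/mol at M06-2X/def2-TZVP lies 1.7 kcal/mol from its barrier at ωB97M-V/def2-TZVP; once the median is added the distance is 0.4 kcal/mol (the sum: 79.8 kcal/mol): within the allowance. The 55 steps counted include this step.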